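`[CH:8]#[N+:1][CH2-:9].CC(=O)OC[C:2]1=[CH:6]CCC1`

I look at the drawn structures. C2 carries a methylene group bound to the oxygen of an acetate ester. C6, its neighbour, carries one hydrogen. The alkene sits in a five-membered carbon ring. In the other partner, N1 stands in the middle with a formal positive charge. C8 holds one hydrogen. C9 is a methylene end with a formal negative charge. I write the step down: `[CH:8]#[N+:1][CH2-:9].CC(=O)OC[C:2]1=[CH:6]CCC1>>CC(=O)OC[C@@:2]12CCC[C@@H:6]1[CH:8]=[N:1][CH2:9]2`.

The step drawn here, read from left to right, is a 1,3-dipolar cycloaddition of a nitrile ylide to an alkene.

Two bonds form: C8-C6 and C9-C2. C6-C2 drops to a single bond, and N1-C8 drops from a triple to a double bond.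

What should the climb be? The forecaster judged the dipole very reactive. It reasoned that the small gap between frontier orbitals should keep the intrinsic barrier low. The forecaster thought the quaternary centre at C2 would add some cost. It expected a barrier above that of the unsubstituted case.

And the energy released? The forecaster reasoned that two new carbon-carbon sigma bonds would replace one alkene pi bond and the weak bonding of the dipole. It thought the fused product and its quaternary centre would trim the release, but it still expected a strongly exothermic step.

I need numbers now, so I fix the convention. Here the level is ωB97M-V/def2-TZVP//B3LYP-D3(BJ)/def2-SVP in the gas phase, energies are told in electronic energy and a barrier is measured from the separated molecules, save where something else is named.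

I take the climb. The calculation gives a 7.4 kcal/mol barrier at ωB97M-V/def2-TZVP//B3LYP-D3(BJ)/def2-SVP in the gas phase, in electronic energy, above the separated molecules. The blind forecast of 9.0 kcal/mol for the barrier in electronic energy above the separated molecules at ωB97M-V/def2-TZVP//B3LYP-D3(BJ)/def2-SVP in the gas phase was 1.6 kcal/mol too high, which counts as a hit.

I keep the geometries and swap the method. With the saddle point and the minima on both sides kept as optimised at B3LYP-D3(BJ)/def2-SVP, the barrier in electronic energy above the separated molecules in the gas phase comes to 4.0 kcal/mol at B3LYP-D3(BJ)/def2-SVP, 8.0 kcal/mol at M06-2X/def2-TZVP, 3.4 kcal/mol at PBE0-D3(BJ)/def2-SVP, 5.4 kcal/mol at PBE0-D3(BJ)/def2-TZVP and 7.4 kcal/mol at ωB97M-V/def2-TZVP.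

I compare each swap with the geometry's own level. First swap: in electronic energy in the gas phase, the change from B3LYP-D3(BJ)/def2-SVP to PBE0-D3(BJ)/def2-SVP//B3LYP-D3(BJ)/def2-SVP moves the barrier, counted from the separated molecules, by 0.6 kcal/mol: the two values count as about the same. Next swap: in electronic energy in the gas phase, the change from B3LYP-D3(BJ)/def2-SVP to PBE0-D3(BJ)/def2-TZVP//B3LYP-D3(BJ)/def2-SVP raises the barrier, counted from the separated molecules, by 1.4 kcal/mol. Final swap: in electronic energy in the gas phase, the change from B3LYP-D3(BJ)/def2-SVP to M06-2X/def2-TZVP//B3LYP-D3(BJ)/def2-SVP raises the barrier, counted from the separated molecules, by 4.0 kcal/mol.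

I add the solvent models now. One polar medium comes first. The barrier, counted from the separated molecules, rises by 2.0 kcal/mol on the way from the gas phase into a conductor-like polarizable continuum model of acetonitrile, at B3LYP-D3(BJ)/def2-SVP, in electronic energy. With the second model, the barrier, counted from the separated molecules, rises by 2.2 kcal/mol on the way from the gas phase into the SMD (solvation model based on density) continuum model of acetonitrile, at B3LYP-D3(BJ)/def2-SVP, in electronic energy.

I repeat this for the other solvent. The barrier, counted from the separated molecules, rises by 1.1 kcal/mol on the way from the gas phase into a conductor-like polarizable continuum model of toluene, at B3LYP-D3(BJ)/def2-SVP, in electronic energy. With its second model, the barrier, counted from the separated molecules, rises by 1.5 kcal/mol on the way from the gas phase into the SMD (solvation model based on density) continuum model of toluene, at B3LYP-D3(BJ)/def2-SVP, in electronic energy.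

Now I follow the step to its end. The calculation reaches a reaction energy of -77.5 kcal/mol at ωB97M-V/def2-TZVP//B3LYP-D3(BJ)/def2-SVP in the gas phase, in electronic energy, between the separate, relaxed molecules of the two sides. The blind forecast of -52.0 kcal/mol for the reaction energy in electronic energy between the separate, relaxed molecules of the two sides at ωB97M-V/def2-TZVP//B3LYP-D3(BJ)/def2-SVP in the gas phase was 25.5 kcal/mol too high. The path itself closes with a reaction energy of -74.6 kcal/mol at ωB97M-V/def2-TZVP//B3LYP-D3(BJ)/def2-SVP in the gas phase, in electronic energy, between the minima at the two ends of the path. The geometry's own level gives a reaction energy of -67.7 kcal/mol at B3LYP-D3(BJ)/def2-SVP in the gas phase, in electronic energy, between the minima at the two ends of the path.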